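A: Take the hydroxymethyl member as drawn, `O=[C:7]1[C@H:5]2[CH:2]=[C:9](c3ccccc3)[C@@H:4]([O:6]1)[C:10](CO)=[CH:8]2>>O=[C:7]=[O:6].OC[c:10]1[cH:4][c:9](-c2ccccc2)[cH:2][cH:5][cH:8]1`. C4 carries O6 of the lactone bridge and is bonded to C9, which bears the phenyl group, and to C10, which bears the hydroxymethyl group. C5, the other bridgehead, carries C7, the carbonyl carbon of that same bridge, and is bonded to C2 and C8.

B: And the group that changes from member to member?

A: It stands on C10, a vinylic carbon bonded directly to the reacting atom C4 and drawn with a double bond to C8. The other three reactants are the methyl member, `CC1=C[C@@H]2C=C(c3ccccc3)[C@H]1OC2=O`, the methoxy member, `COC1=C[C@H]2C=C(c3ccccc3)[C@@H]1OC2=O`, and the bromo member, `O=C1O[C@H]2C(Br)=C[C@@H]1C=C2c1ccccc1`.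

B: How would you sort them as drawn?

A: By the atom bonded to C10: carbon in the hydroxymethyl and methyl members, oxygen in the methoxy member, bromine in the bromo member. The hydroxymethyl member also has a hydroxyl group on the carbon attached to C10.

B: What has to happen in all four?

A: Two bonds break, C5-C7 and C4-O6. The bridge leaves as carbon dioxide, `O=C=O`, and the carbon ring ends up as a benzene ring, here in `OCc1cccc(-c2ccccc2)c1`.

B: What would one have expected from the structures alone?

A: The forecaster reasoned that C4 would acquire some cationic character as the two bridge bonds loosened. It argued that the barrier would depend on how well the transition state accommodated that charge. The forecaster judged that bromine would pull hardest on that centre and give the highest barrier.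

B: And the oxygen group?

A: The forecaster thought that methoxy would come next, since its oxygen would pull through the short bond to C10. Its donation was thought to land on C8 and to help only weakly. Methyl should sit clearly below methoxy as a mild donor with no withdrawing pull.

B: That leaves the hydroxymethyl group.

A: Hydroxymethyl should be electronically close to methyl, but its hydroxyl hydrogen should reach O6 and should lower the barrier slightly. The forecaster expected that the barriers would rise from hydroxymethyl through methyl and methoxy to bromo.

B: Let us turn to the energies.

A: For these, the level is ωB97M-V/def2-TZVP//B3LYP-D3(BJ)/def2-SVP in the gas phase and the energies are given in electronic energy, unless something else is named; a barrier is counted from the minimum at the reactant end of the path.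

B: How high are the four barriers?

A: The blind forecast that the barriers would rise in the order the hydroxymethyl member, the methyl member, the methoxy member and the bromo member does not hold: in rising order of the barrier in electronic energy above the minimum at the reactant end of the path at ωB97M-V/def2-TZVP//B3LYP-D3(BJ)/def2-SVP in the gas phase: the hydroxymethyl member, 20.0 kcal/mol, and the methyl member, 20.3 kcal/mol, and the bromo member, 20.8 kcal/mol, about the same; the methoxy member, 22.3 kcal/mol.

B: And the spread across the series?

A: The calculation gives a range of 2.3 kcal/mol between the lowest and the highest value of the barrier in electronic energy above the minimum at the reactant end of the path at ωB97M-V/def2-TZVP//B3LYP-D3(BJ)/def2-SVP in the gas phase in the series. Beside it stands a range of 2.0 kcal/mol between the lowest and the highest value of the barrier in electronic energy above the minimum at the reactant end of the path at B3LYP-D3(BJ)/def2-SVP in the gas phase in the series.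

B: Now the reaction energies.

A: One entry is a reaction energy of -46.7 kcal/mol in electronic energy between the minima at the two ends of the path at ωB97M-V/def2-TZVP//B3LYP-D3(BJ)/def2-SVP in the gas phase for the hydroxymethyl member. Next to it stands a reaction energy of -45.9 kcal/mol in electronic energy between the minima at the two ends of the path at ωB97M-V/def2-TZVP//B3LYP-D3(BJ)/def2-SVP in the gas phase for the methyl member. Then comes a reaction energy of -45.1 kcal/mol in electronic energy between the minima at the two ends of the path at ωB97M-V/def2-TZVP//B3LYP-D3(BJ)/def2-SVP in the gas phase for the methoxy member. The fourth entry is a reaction energy of -47.9 kcal/mol in electronic energy between the minima at the two ends of the path at ωB97M-V/def2-TZVP//B3LYP-D3(BJ)/def2-SVP in the gas phase for the bromo member.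

B: How far have the two breaking bonds come at the saddle point?

A: Here by bond order is meant the Wiberg bond order in the IAO basis, at B3LYP-D3(BJ)/def2-SVP. In the calculation, the transition state is early in all four members. C5-C7 stands at 28% of its change in bond order at the transition state of the hydroxymethyl member, and C4-O6 stands at 50% of its change in bond order.

B: The methyl member?

A: C5-C7 stands at 29% of its change in bond order at the transition state of the methyl member, and C4-O6 stands at 50% of its change in bond order.

B: And the two with a different atom on C10?

A: C5-C7 stands at 29% of its change in bond order at the transition state of the methoxy member, and C4-O6 stands at 51% of its change in bond order. C5-C7 stands at 30% of its change in bond order at the transition state of the bromo member, and C4-O6 stands at 49% of its change in bond order.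

B: How evenly do the bonds change overall?

A: The optimised structures have a synchronicity of 0.72 at the transition state of the hydroxymethyl member and a synchronicity of 0.73 at the transition state of the methyl member. Beside these stand a synchronicity of 0.73 at the transition state of the methoxy member and a synchronicity of 0.76 at the transition state of the bromo member.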